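In `N#Cc1ccc([C:7]#[N+:8][CH-:3][C:1](C#N)=[CH2:2])cc1>>N#Cc1ccc([C:7]2=[N:8][CH:3]=[C:1](C#N)[CH2:2]2)cc1`, a para-cyanophenyl group sits on C7, a cyano group sits on C1, and C1 stands between C3, which bears one hydrogen, and the methylene end C2. As drawn, from left to right, this step is a 1,5-electrocyclisation of a C-vinyl nitrile ylide. The reactant is an open chain: the aryl-bearing carbon C7 is triply bonded to N8, N8 is singly bonded to C3, C3 is singly bonded to C1, and C1 is doubly bonded to C2. It carries a formal positive charge on N8 and a formal negative charge on C3, and the molecule as a whole is neutral. The product is a five-membered ring of four carbons and one nitrogen, with no formal charge on any atom. The new bond on the product side is C7-C2, which joins the two ends of the chain and closes the ring. On the reactant side C7 has two neighbours, the aryl carbon and N8; on the product side it has three, with C2 as the new one. C2 has one carbon neighbour in the reactant and two in the product. No bond is gone on the product side. C7-N8 is a triple bond in the reactant and a double bond in the product. C1-C2 drops to a single bond. C3-C1 rises to a double bond, and the cyano group of C1 stands on this ring alkene. Each reaction energy is taken between the reactant and the product, each at its lowest located minimum; the two levels differ in how the energy is computed, not in the structures: the geometries are those of B3LYP-D3(BJ)/def2-SVP; the comparison is of electronic energies in the gas phase. From M06-2X/def2-TZVP to ωB97M-V/def2-TZVP this step's reaction energy goes from -49.6 kcal/mol to -54.1 kcal/mol, a shift of -4.5 kcal/mol. Over 145 counted steps of this class, the median shift is -3.9 kcal/mol, with eight of ten between -4.3 kcal/mol and -3.1 kcal/mol; this step, one of those counted, lies under that span. For a further step in this class, the class's rule gives that step's reaction energy at ωB97M-V/def2-TZVP as the one at M06-2X/def2-TZVP less 3.9 kcal/mol, give or take 0.8 kcal/mol, that span's farthest reach from its median; the margin is on the shift between the two levels alone, not on how accurate either level is. On this step: -49.6 kcal/mol less 3.9 kcal/mol gives -53.5 kcal/mol, where ωB97M-V/def2-TZVP gives -54.1 kcal/mol; the difference, 0.6 kcal/mol, is inside the margin; taken over unchanged, the value at M06-2X/def2-TZVP would lie 4.5 kcal/mol from the one at ωB97M-V/def2-TZVP; a step beyond the span's end nearer the median can still lie inside the margin, which is the span's longer side.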